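The forecaster saw the two drawn structures, the list of bonds that change, and the method to be used; it saw no energy, no optimised geometry and no bond order. The reaction is `COc1cccc([C@@H:7]2[CH:1]=[CH:2][CH:9]=[CH:6]2)c1>>COc1cccc([C:7]2=[CH:1][CH:2]=[CH:9][CH2:6]2)c1`. In the reactant `COc1cccc([CH:7]2[CH:1]=[CH:2][CH:9]=[CH:6]2)c1` a five-membered carbon ring carries a methoxyphenyl group on C7, and C7 also bears H7. The other four ring carbons make up two double bonds. In the product `COc1cccc([C:7]2=[CH:1][CH:2]=[CH:9][CH2:6]2)c1` the hydrogen stands on the neighbouring ring carbon C6. H7-C7 breaks and H7-C6 forms. As drawn, C7-C1 rises to a double bond and C2-C9 rises to a double bond, whereas C1-C2 drops to a single bond and C9-C6 drops to a single bond. The ring carbons stay joined to one another throughout, and the aryl group stays on C7.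

From this the forecaster reasoned toward a barrier by way of conjugation. It reasoned that the aryl group would be cut off from the diene in the reactant, since C7 is saturated there. In the product the aryl ring was expected to be conjugated with the ring's double bonds, so the product should be the more stable side. The forecaster argued that the aryl group would also stabilise the delocalised transition state. Both effects were expected to bring the barrier below that of an unsubstituted ring of the same kind. For the geometry, the forecaster pictured H7 bridging C7 and C6. It reasoned that an energy-releasing step should have its transition state on the reactant side, so the breaking bond was expected to be stretched yet still shorter than the forming one. The forecaster concluded that the transition state would be early.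

The geometry comes first. In the optimised reactant the bond to be given up appears as H7-C7 measuring 1.11 Å at the reactant end of the path. The saddle point, characterised by a single imaginary frequency of 1170i cm-1, has H7-C7 measuring 1.29 Å at the transition state. For this breaking bond, the forecast of 1.38 Å for H7-C7 was 0.09 Å too long, which counts as a hit. On the other side of the bridging hydrogen the calculation finds H7-C6 measuring 1.34 Å. The forecast of 1.45 Å for H7-C6 was 0.11 Å too long, which counts as a hit. Once the transfer is complete, the new bond is found as H7-C6 measuring 1.11 Å at the product end of the path.

How much energy does this bridged arrangement cost? A convention is needed here: what follows is electronic energy at PBE0-D3(BJ)/def2-TZVP on geometries from B3LYP-D3(BJ)/def2-SVP in the gas phase wherever nothing else is named, with each barrier counted from the minimum at the reactant end of the path. The climb to the saddle point comes out as a 21.0 kcal/mol barrier in electronic energy above the minimum at the reactant end of the path at PBE0-D3(BJ)/def2-TZVP//B3LYP-D3(BJ)/def2-SVP in the gas phase. As to its height, the blind forecast of 23.0 kcal/mol for the barrier in electronic energy above the minimum at the reactant end of the path at PBE0-D3(BJ)/def2-TZVP//B3LYP-D3(BJ)/def2-SVP in the gas phase was 2.0 kcal/mol too high, which counts as a hit. The two ends of the path are related by a reaction energy in electronic energy between the minima at the two ends of the path at PBE0-D3(BJ)/def2-TZVP//B3LYP-D3(BJ)/def2-SVP in the gas phase that comes to -7.1 kcal/mol.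

What remains is the place of the saddle point between the two minima, and that is a question for the bond orders. One definition applies to them: by bond order is meant the Wiberg bond order in the IAO basis, by charge the IAO charge, at B3LYP-D3(BJ)/def2-SVP. Around the migrating hydrogen the analysis shows an H7-C7 bond order of 0.46 at the transition state and an H7-C6 bond order of 0.40. Within the ring skeleton there are a C7-C1 bond order of 1.29 and a C1-C2 bond order of 1.50, and on the remaining side a C2-C9 bond order of 1.42 and a C9-C6 bond order of 1.41. Expressed as progress, H7-C7 has made 49% of its change in bond order, and H7-C6 has made 44% of its change in bond order. On average the two forming and breaking bonds stand at 46% of their change in bond order. The changes are accompanied by a synchronicity of 0.94 at the transition state, and along the path the bonds change in one stage. On the location of the saddle point, the blind forecast that the transition state would be early does not hold: the transition state is central.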